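At the reactant end of the path two separate molecules lie side by side. One is `CC(=O)[C:4]#[N+:3][O-:2]`, in which an acetyl group sits on C4, C4 is drawn with a triple bond to the positively charged N3, and N3 carries the negatively charged O2. The other is `CC/[CH:1]=[CH:7]/[N+](=O)[O-]`, an alkene whose C1 bears an ethyl group and whose C7 bears a nitro group. The product `CC[C@@H:1]1[C:4](C(C)=O)=[N:3][O:2][C@H:7]1[N+](=O)[O-]` is a five-membered ring made of C1, C4, N3, O2 and C7. Reading the two sides against each other gives the list of changes. C4-C1 forms and O2-C7 forms, so the ring closes at both ends of the alkene. C4-N3 drops to a double bond, and C1-C7 drops to a single bond. The acetyl, ethyl and nitro groups stay where they were. At the transition state the reacting atoms form a ring of five atoms.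

Three questions are open. Where on the path does the transition state lie? How high is it? Do the two new bonds close side by side, or one after the other?

Two conventions are needed to follow the path: by bond order is meant the Wiberg bond order in the IAO basis, and the level is B3LYP-D3(BJ)/def2-SVP in the gas phase and the energies are given in electronic energy, unless something else is named; a barrier is counted from the complex of the two partners.

The place to begin is the start of the stretch, and the thing to look at there is the distance between each end of the three-atom unit and its partner carbon in the alkene. The calculation finds that at 1% of the stretch of the path in which the bonds change the electronic energy at B3LYP-D3(BJ)/def2-SVP in the gas phase is 8.0 kcal/mol above the complex of the two partners, with C4-C1 at 2.48 Å (bond order 0.07), O2-C7 at 2.71 Å (0.04).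

The next thing to look for is the top of the energy profile, and how the same two contacts stand there. In the computed path at 30% of that stretch the energy is 13.0 kcal/mol, with C4-C1 at 2.11 Å (bond order 0.32), O2-C7 at 2.45 Å (0.17). This point is the saddle point itself: the transition state lies at 30% of the stretch of the path in which the bonds change. The height of the step comes out as a 13.0 kcal/mol barrier in electronic energy above the complex of the two partners at B3LYP-D3(BJ)/def2-SVP in the gas phase. A single-point energy on the same geometries yields a 15.5 kcal/mol barrier in electronic energy above the complex of the two partners at ωB97M-V/def2-TZVP//B3LYP-D3(BJ)/def2-SVP in the gas phase.

Which of the two contacts has come further at the top? By the computed bond orders, at the transition state, O2-C7 is less advanced than C4-C1. What of the sequence over the whole stretch? Here along the path C4-C1 changes before O2-C7. The midpoints of the two changes locate this on the path: C4-C1 reaches half of its change at 40% of the stretch of the path in which the bonds change, and O2-C7 reaches half of its change at 61% of that stretch. Is there a resting place between the two closures? According to the energy profile, the path runs in one stage.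

What remains is the product end, where the ring atoms are to be checked for the lengths of ordinary single bonds: at 98% of the stretch of the path in which the bonds change the electronic energy at B3LYP-D3(BJ)/def2-SVP in the gas phase is 31.0 kcal/mol below the complex of the two partners, with C4-C1 at 1.53 Å (bond order 0.96), O2-C7 at 1.55 Å (0.88).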